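The pentafluorophenyl member: `C[SiH:1](C)[CH2:2][C:5](c1c(F)c(F)c(F)c(F)c1F)=[O:8]>>C[SiH:1](C)[O:8][C:5](c1c(F)c(F)c(F)c(F)c1F)=[CH2:2]`. The hydrogen member: `C[SiH:1](C)[CH2:2][CH:5]=[O:8]>>C[SiH:1](C)[O:8][CH:5]=[CH2:2]`.

One class holds both reactions shown: taken from left to right as drawn, either one is a 1,3-shift of a silyl group from carbon to oxygen.

The change between the two structures is the group on C5: a pentafluorophenyl group in the pentafluorophenyl member, a hydrogen atom in the hydrogen member. On the left-hand side, each member is one molecule with a silicon atom, Si1, carrying two methyl groups and a hydrogen atom. Si1 is bonded to the methylene carbon C2, C2 to the carbonyl carbon C5, and C5 is double-bonded to O8. That makes the left-hand side a ketone in the pentafluorophenyl member and an aldehyde in the hydrogen member. The right-hand side is again one molecule, a silyl enol ether, with the same atoms. It has a bond that the left-hand side lacks: Si1-O8 forms. Si1-C2 breaks, leaving C2 as a terminal methylene end. Two further bonds change as drawn, for both members alike: C2-C5 rises to a double bond and C5-O8 drops to a single bond. The varied group stands directly on C5 on both sides, and C5 is an atom whose bonds change: a carbonyl carbon on the left-hand side, the inner alkene carbon carrying O8 on the right-hand side. Si1 is two bonds away from C5 on each side, through C2 on the left-hand side and through O8 on the right-hand side. In the pentafluorophenyl member the five fluorine atoms are on the ring, beyond the atom bonded to C5.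

Lower means further towards the negative; at 1.0 kcal/mol or less apart, two reaction energies are too close to call; for both members the reaction energy is taken between the reactant and the product, each at its lowest located minimum, right-hand side less left-hand side; the same structures, those optimised in the gas phase, are used in both media; neither the kind of energy nor the level changes: each number is an electronic reaction energy at B3LYP-D3(BJ)/def2-SVP. For the reaction energy in the gas phase the calculation returns -8.5 kcal/mol for the pentafluorophenyl member and -9.5 kcal/mol for the hydrogen member; neither is named as the lower, since 1.0 kcal/mol is too close to call. Taken in a conductor-like polarizable continuum model of acetonitrile, the reaction energy is -6.5 kcal/mol in the pentafluorophenyl member's case and -7.6 kcal/mol in the hydrogen member's; the two differ by 1.1 kcal/mol, with the hydrogen member the lower. The hydrogen member's reaction energy less the pentafluorophenyl member's equals the energy of an exchange on paper, in which the hydrogen member's reaction runs forwards and the pentafluorophenyl member's backwards. Between the gas phase and the conductor-like model of acetonitrile the shifts in reaction energy are +2.0 kcal/mol for the pentafluorophenyl member, +1.9 kcal/mol for the hydrogen member: the difference goes from -1.0 kcal/mol to -1.1 kcal/mol, a change of 0.1 kcal/mol. Within the class (196 counted pairs from 185 reactions), signs aside, the median is 1.9 kcal/mol for a reaction energy's shift and 0.4 kcal/mol for a difference's change, and 0.7 kcal/mol bounds the change in eight pairs out of ten; a lower member can be named in the gas phase in 145 pairs: in the conductor-like model of acetonitrile the same member is lower in 135, the other in none, and the call is too close in 10; the pairs counted for the class include this pair. If a pair is a new one of this class, no correction is applied: the difference in the gas phase is taken over in the conductor-like model of acetonitrile, and eight times out of ten that misses by 0.7 kcal/mol or less; the lower member stays the lower in 135 of 145 pairs that can be ranked; one reaction energy alone shifts by 1.9 kcal/mol in the median, at least double the 0.4 kcal/mol of a difference; what is measured is the change of medium, not the error of the continuum model. Carried over unchanged, this pair's difference would be off by 0.1 kcal/mol, within the 0.7 kcal/mol allowed; no ranking can be given in the gas phase; in the conductor-like model of acetonitrile the hydrogen member is the lower.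

How often such an estimate holds was counted on some computed cases of the class; for further cases it may hold less often.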